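The forecaster pictured two electron-poor molecules the moment it saw these structures. Here is the reaction as drawn: `Fc1c(F)c(F)c([N:1]=[N+:9]=[N-:6])c(F)c1F.FC(F)[C:5]#[CH:8]>>Fc1c(F)c(F)c(-[n:1]2[n:9][n:6][c:5](C(F)F)[cH:8]2)c(F)c1F`. As drawn, from left to right, this step is a 1,3-dipolar cycloaddition of an azide to an alkyne. Partner A is `[N-:6]=[N+:9]=[N:1]c1c(F)c(F)c(F)c(F)c1F`, which bears N1, N6 and N9, and partner B is `[CH:8]#[C:5]C(F)F`, which bears C5 and C8.

Before any reasoning, read the labels with me. Can you find N1? It carries the pentafluorophenyl group, N9 stands in the middle of the nitrogen chain, and N6 is the free end of that chain. On the other molecule, C5 carries the difluoromethyl group and C8 carries a hydrogen. Two bonds form, N1-C8 and N6-C5. The product as drawn holds a five-membered ring with three nitrogens and two carbons.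

What did the forecaster make of all this? It reasoned that the pentafluorophenyl group on N1 should pull down the frontier orbitals of partner A. The difluoromethyl group should do the same to partner B. Neither pairing of electron demand should then be especially favourable. The forecaster reasoned that an electron-poor partner A would bend more easily toward the transition state, and that this might trim the barrier slightly. From that the forecaster inferred a figure for the barrier.

And the two forming bonds? The forecaster argued that N6 should be the more reactive end of the chain, and that its bond to C5 should be somewhat shorter. It reasoned that the difluoromethyl group on C5 would partly offset this. The forecaster expected two similar lengths, with N6-C5 slightly the shorter. Both were expected to stay long next to finished single bonds. Partner B was expected to bend only slightly. The forecaster concluded that so strongly exothermic a ring closure should have an early transition state.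

Now to the calculation, and let us begin with the saddle point itself. What marks it as one? It has a single imaginary frequency of 357i cm-1. The path has a single stage. How long are the forming bonds at that point? The optimised structure has N1-C8 measuring 2.20 Å at the transition state. The forecast of 2.20 Å for N1-C8 proved exactly right, which counts as a hit. On the other side of the forming ring stands N6-C5 measuring 2.14 Å. The forecast of 2.15 Å for N6-C5 proved 0.01 Å too long, which counts as a hit. For scale, look at where the path ends: the product has N1-C8 measuring 1.36 Å at the product end of the path and N6-C5 measuring 1.36 Å. What does the imaginary mode do with these two bonds? Here N1-C8 makes up 29% of the stretching of the two forming bonds in the imaginary mode, and N6-C5 makes up 71% of the stretching of the two forming bonds in the imaginary mode.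

Distances are one measure; now take a second one, the electrons shared in each bond. The charges are IAO charges and the bond orders are of Wiberg's kind, in the IAO basis, at B3LYP-D3(BJ)/def2-SVP. The saddle point carries N1-C8 with a bond order of 0.27 at the transition state and N6-C5 with a bond order of 0.30. Inside the two partners, the same structure has N9-N6 with a bond order of 2.13 and C8-C5 with a bond order of 2.54. Put those bond orders on a scale from start to finish, and N1-C8 has made 21% of its change in bond order, while N6-C5 has made 23% of its change in bond order. On average the two forming bonds stand at 22% of their change in bond order. Where on the path does that place the saddle point? The blind forecast that the transition state would be early holds: the transition state is early.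

What about charge passing between the molecules? You can read it directly: partner A has taken up 0.03 e of charge at the transition state, and partner B has given up 0.03 e of charge at the transition state.

That leaves the energies, so let us fix the convention before you see any of them. What follows is electronic energy at ωB97M-V/def2-TZVP on geometries from B3LYP-D3(BJ)/def2-SVP in the gas phase, with each barrier counted from the complex of the two partners, wherever nothing else is named. Start with the two ends of the path, which lie apart by a -71.0 kcal/mol reaction energy between the minima at the two ends of the path, in electronic energy at ωB97M-V/def2-TZVP//B3LYP-D3(BJ)/def2-SVP in the gas phase. And how high is the climb between the complex and the saddle point? Here is the answer across five levels, with the one we care about at the end: the barrier in electronic energy above the complex of the two partners in the gas phase, always with the saddle point and the minima on both sides as optimised at B3LYP-D3(BJ)/def2-SVP, comes to 15.5 kcal/mol at B3LYP-D3(BJ)/def2-SVP, 14.4 kcal/mol at B3LYP-D3(BJ)/6-31G(d), 19.9 kcal/mol at ωB97X-D/6-311+G(d,p), 19.1 kcal/mol at ωB97X-D/def2-SVP and 19.9 kcal/mol at ωB97M-V/def2-TZVP. The blind forecast of 23.0 kcal/mol for the barrier in electronic energy above the complex of the two partners at ωB97M-V/def2-TZVP//B3LYP-D3(BJ)/def2-SVP in the gas phase proved 3.1 kcal/mol too high.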